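`C/[N:1]=[CH:5]/[CH:6]=[CH:9]\[O:2][C:7](=O)c1ccc(Cl)cc1`

A methyl group sits on N1 and the acyl carbon C7 sits on O2 in `C/[N:1]=[CH:5]/[CH:6]=[CH:9]\[O:2][C:7](=O)c1ccc(Cl)cc1>>C[N:1](/[CH:5]=[CH:6]\[CH:9]=[O:2])[C:7](=O)c1ccc(Cl)cc1`. As drawn, from left to right, this step is a 1,5-shift of an acyl group from oxygen to nitrogen.

What is the reactant? It is an imine joined to an enol ester. N1 bears the methyl group and is double-bonded to C5, a carbon with one hydrogen. C5 is singly bonded to C6, and C6 is double-bonded to C9, which carries O2. As drawn, C5 and O2 stand on the same side of the C6-C9 double bond. C7 is a carbonyl carbon, and beyond its own oxygen it bears a benzene ring with a chlorine atom para to C7.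

What is the product? It is an amide at one end and an aldehyde at the other. N1 carries three carbons: the methyl carbon, C5 and C7. C9 bears one hydrogen and is the aldehyde carbon, with O2 as its oxygen. As drawn, N1 and C9 stand on the same side of the C5-C6 double bond.

Which bonds change? N1 and O2 stand at the two ends of a chain of five atoms, N1, C5, C6, C9 and O2, and C7 is bonded to one end in the reactant and to the other in the product. N1-C7 forms. O2-C7 breaks. Along the chain, N1-C5 drops to a single bond, C5-C6 rises to a double bond, C6-C9 drops to a single bond and C9-O2 rises to a double bond.

Every structure stays as optimised in the gas phase; a solvent model changes the energy alone; as its zero a barrier has the reactant at its lowest located minimum; every barrier here is an electronic energy at B3LYP-D3(BJ)/def2-SVP.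

For this step a barrier of 12.8 kcal/mol in the gas phase stands beside one of 10.1 kcal/mol in a conductor-like polarizable continuum model of acetonitrile: the change of medium shifts the barrier by -2.7 kcal/mol.

In the class as counted, 155 steps, eight of ten shifts lie from -2.9 kcal/mol to -0.5 kcal/mol, around a median of -1.8 kcal/mol; this step belongs to those counted and lies within that span.

When a further step of the class is taken up, the class's rule gives that step's barrier in the conductor-like model of acetonitrile as the one in the gas phase less 1.8 kcal/mol, plus or minus 1.3 kcal/mol, the farthest that the span runs from its median; the margin takes up the spread of the shift: how near a continuum model comes to a real solvent is another matter; the margin of this class is larger than half of its median shift (1.3 kcal/mol against 1.8 kcal/mol): in eight of ten counted steps the barrier shifts the same way, by -2.9 kcal/mol at one end and -0.5 kcal/mol at the other.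

For the step at hand, 12.8 kcal/mol less 1.8 kcal/mol gives 11.0 kcal/mol; the calculation in the conductor-like model of acetonitrile gives 10.1 kcal/mol; the two lie 0.9 kcal/mol apart, inside the margin; without the 1.8 kcal/mol of the rule the gap is 2.7 kcal/mol.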